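The forecaster could see the two drawn structures, the bonds that change, the level of theory and the medium, but no energy, no length and no bond order from the calculation. The reactant `[CH:2]#[C:4]C/[C:7](O)=[N:8]\C` carries a terminal alkyne and an imine-type nitrogen bearing a methyl group, joined through a methylene group and the hydroxyl-bearing carbon C7. In the product `C[N+:8]1=[C:7](O)C[C-:4]=[CH:2]1` the N8-C2 bond forms. The ring of the product has five atoms as drawn, with a formal positive charge on N8 and a formal negative charge on C4. No bond breaks, and the labelled reaction is `C/[N:8]=[C:7](/O)C[C:4]#[CH:2]>>C[N+:8]1=[C:7](O)C[C-:4]=[CH:2]1`.

The forecaster reasoned that a neutral nitrogen lone pair would have to reach the terminal alkyne carbon through a short tether. It reasoned that the alkyne would have to bend considerably before bonding could begin. The negative charge was expected to end up localised on C4, and the forecaster thought that no substituent would spread it. In the forecaster's view, the gas phase would leave the separated charges unscreened. The forecaster concluded that the product should lie above the reactant and that the barrier should be large. The forecaster inferred that the transition state would look like the charge-separated product, and it reasoned that the transition state should therefore be late. The forming bond was expected to be fairly short there, yet it should still be longer than the finished single bond.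

The geometry of the saddle point comes first. The reacting atoms form a ring of five atoms, and the optimised structure has N8-C2 measuring 1.84 Å at the transition state, set against N8-C2 measuring 1.50 Å at the product end of the path. On this distance, the blind forecast of 1.95 Å for N8-C2 at the transition state is 0.11 Å longer than the calculated value and counts as a hit. The vibrational analysis of this structure yields a single imaginary frequency of 713i cm-1, and the path has a single stage.

The next question is how high the saddle point lies. For the energies, what follows is electronic energy at ωB97M-V/def2-TZVP on geometries from B3LYP-D3(BJ)/def2-SVP in the gas phase wherever nothing else is named, with each barrier counted from the minimum at the reactant end of the path. The ring closure costs a barrier of 72.6 kcal/mol in electronic energy above the minimum at the reactant end of the path at ωB97M-V/def2-TZVP//B3LYP-D3(BJ)/def2-SVP in the gas phase. The blind forecast of 45.0 kcal/mol for the barrier in electronic energy above the minimum at the reactant end of the path at ωB97M-V/def2-TZVP//B3LYP-D3(BJ)/def2-SVP in the gas phase lies 27.6 kcal/mol under the calculated value. The calculation further assigns the step a 32.2 kcal/mol reaction energy in electronic energy between the minima at the two ends of the path at ωB97M-V/def2-TZVP//B3LYP-D3(BJ)/def2-SVP in the gas phase.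

What remains is the place of the saddle point along the path. Here the bond orders are of Wiberg's kind, in the IAO basis and the charges are IAO charges, at B3LYP-D3(BJ)/def2-SVP. The analysis finds an N8-C2 bond order of 0.48 at the transition state, a C4-C2 bond order of 2.03 and a C7-N8 bond order of 1.23. For the new bond, N8-C2 has made 53% of its change in bond order. As to the character of the saddle point, the blind forecast that the transition state would be late does not hold: this is a central transition state.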